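`C=CC[N+:4](=[CH2:7])[O-:2].C[C:3]#[CH:1]>>C=CC[N:4]1[CH2:7][C:3](C)=[CH:1][O:2]1`

`C=CC[N+:4](=[CH2:7])[O-:2].Br[C:3]#[CH:1]>>C=CC[N:4]1[CH2:7][C:3](Br)=[CH:1][O:2]1`

One class holds both reactions shown: taken from left to right as drawn, either one is a 1,3-dipolar cycloaddition of a nitrone to an alkyne.

Same in both: the left-hand side holds one nitrone, with N4 carrying an allyl chain, a double bond to the methylene carbon C7, and O2. N4 has a positive formal charge and O2 a negative one. Its partner is a terminal alkyne, C3 triple-bonded to C1, with the hydrogen on C1. The right-hand side is one molecule with a five-membered ring, running N4, C7, C3, C1, O2 and back to N4. New on the right: C7-C3 and O2-C1, so two bonds form. C7-N4 drops to a single bond, C3-C1 drops to a double bond, and both formal charges are gone. The one changed group: methyl in the methyl member, a bromine atom in the bromo member. On the left it sits on alkyne carbon C3; on the right it sits on ring carbon C3. Either way, it stands directly on an atom whose bonds change.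

For both members the reaction energy is taken between the separate, relaxed molecules of the two sides, right-hand side less left-hand side; the four numbers rest on the structures optimised at B3LYP-D3(BJ)/def2-SVP, on which the harmonic frequencies are computed at the same level; the four reaction energies are computed at B3LYP-D3(BJ)/def2-SVP for the gas phase; which member has the lower, that is the more negative, reaction energy is said only for differences above 1.0 kcal/mol; each free energy is that of ideal gases at 1 atm and 298.15 K; a product that is one molecule has less free motion than the two reactants had, and only the free energy counts that loss of entropy.

The methyl member has a reaction energy of -49.0 kcal/mol in electronic energy, the bromo member one of -55.5 kcal/mol, so that the bromo member lies 6.5 kcal/mol lower.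

For the reaction energy in free energy the calculation returns -32.7 kcal/mol for the methyl member and -39.7 kcal/mol for the bromo member: a difference of 7.0 kcal/mol, and the bromo member lies lower.

The bromo member's reaction energy less the methyl member's equals the energy of an exchange on paper, in which the bromo member's reaction runs forwards and the methyl member's backwards.

The step from electronic energy to free energy changes the reaction energy of the methyl member by +16.3 kcal/mol and that of the bromo member by +15.8 kcal/mol; the difference reads -6.5 kcal/mol in electronic energy and -7.0 kcal/mol in free energy and so changes by 0.5 kcal/mol.

From 305 reactions of this class 299 pairs were formed and counted: 0.5 kcal/mol is the median size of a difference's change, 16.8 kcal/mol that of a reaction energy's shift; in eight pairs out of ten the change is 1.1 kcal/mol or less; ranking is possible in electronic energy for 191 pairs: in free energy the ranking comes out the same in 175, opposite in none, too close to call in 16; this pair was itself counted.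

For a pair of the class that was not counted, no correction is applied: the difference in electronic energy is taken over in free energy, and eight times out of ten that misses by 1.1 kcal/mol or less; the lower member stays the lower in 175 of 191 pairs that can be ranked; the 0.5 kcal/mol of a difference compares with 16.8 kcal/mol for a reaction energy on its own: at least double; the accuracy of the harmonic treatment is not what these counts test.

Carried over unchanged, this pair's difference would be off by 0.5 kcal/mol, within the 1.1 kcal/mol allowed; the ranking is the same both times: the bromo member lies lower in electronic energy and in free energy.

How often such an estimate holds was counted on some computed cases of the class; for further cases it may hold less often.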